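Let us put on the board what the forecaster could see, and what it could not. It had the drawn structures, the list of bonds that change, the method and the medium. It had no energy, no length and no bond order from the calculation.

The reactant is `C[C@:2]1(c2ccccc2F)[CH2:3][C:7](=O)[O:9]1`. Its ring has four atoms: C2, C3, C7 and O9. C2 carries a methyl group and a phenyl ring with a fluorine next to the point of attachment. C3 is a methylene carbon. C7 carries the carbonyl oxygen and is joined to O9. The products are the alkene `[CH2:3]=[C:2](C)c1ccccc1F` and carbon dioxide, `O=[C:7]=[O:9]`. Two ring bonds have to go: C3-C7 breaks, and C2-O9 breaks. In the drawn structures C3-C2 rises to a double bond, and O9-C7 rises to a double bond as well.

Now the reasoning from the structures alone. The forecaster reasoned that the carbon-oxygen bond of the ring is the weaker and more polar of the two breaking bonds. It expected the stretching of that bond to put positive character on C2. The forecaster thought that the methyl group and the aryl ring on C2 would both support such a developing cation, and that the negative charge would spread over O9 and the carbonyl oxygen. C3 has no such substituent, so the forecaster expected C3-C7 to be clearly stretched at the saddle point but less advanced than C2-O9. For the barrier, the forecaster argued that the small ring should raise the reactant, and that the tertiary, benzylic carbon should bring the barrier down further. The fluorine was thought to be a small perturbation. On the position, the forecaster reasoned that the release of a very stable molecule would argue for an earlier saddle point, but that the considerable bond stretching would place it nearer the middle. Its guess was central.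

We turn to the optimised structures, and we begin with geometry. In the ring we find C3-C7 measuring 1.52 Å at the reactant end of the path and C2-O9 measuring 1.48 Å. At the saddle point, which has a single imaginary frequency of 667i cm-1, the carbon-carbon bond comes out as C3-C7 measuring 1.69 Å at the transition state. On that distance, the forecast of 1.90 Å for C3-C7 is 0.21 Å longer than the calculated value. Next to it on the board goes C2-O9 measuring 2.29 Å. The forecast of 2.15 Å for C2-O9 is 0.14 Å shorter than the calculated value and counts as a hit.

How high is the saddle point? A word on conventions before we write it down: what follows is electronic energy at ωB97M-V/def2-TZVP on geometries from B3LYP-D3(BJ)/def2-SVP in the gas phase wherever nothing else is named, with each barrier counted from the reactant at its lowest located minimum. The calculation gives a 39.9 kcal/mol barrier in electronic energy above the reactant at its lowest located minimum at ωB97M-V/def2-TZVP//B3LYP-D3(BJ)/def2-SVP in the gas phase. For the height, then: the blind forecast of 31.0 kcal/mol for the barrier in electronic energy above the reactant at its lowest located minimum at ωB97M-V/def2-TZVP//B3LYP-D3(BJ)/def2-SVP in the gas phase lies 8.9 kcal/mol under the calculated value.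

What remains is how far along the path this structure sits. For that we need bond orders, and the bond orders are of Wiberg's kind, in the IAO basis and the charges are IAO charges, at B3LYP-D3(BJ)/def2-SVP. For the carbon-oxygen bond, C2-O9 stands at 84% of its change in bond order at the transition state, while C3-C7 stands at 29% of its change in bond order. Over both, the two breaking bonds have made 57% of their change in bond order on average. As to where that leaves the saddle point, the blind forecast that the transition state would be central holds: this is a central transition state.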